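`O=c1o[cH:9][cH:7][c:3](C(F)(F)F)[cH:8]1.CO[C:5]#[C:4]C>>CO[C:5]1=[C:4](C)[C@@H:9]2OC(=O)[C@H:8]1[C:3](C(F)(F)F)=[CH:7]2`

`C[c:3]1[cH:7][cH:9]oc(=O)[cH:8]1.CO[C:5]#[C:4]C>>CO[C:5]1=[C:4](C)[C@@H:9]2OC(=O)[C@H:8]1[C:3](C)=[CH:7]2`

The two reactions drawn here belong to one class: read from left to right, each is a Diels-Alder reaction of a 2-pyrone with an alkyne.

One change separates these two: the group on C3 of the pyrone is trifluoromethyl in the trifluoromethyl member and methyl in the methyl member. Everything else in the drawings is the same. Each pyrone is a six-membered ring with one ring oxygen and a carbonyl carbon bonded to it. From the ring oxygen the other ring atoms run C9, C7, C3, C8, and C8 is bonded to the carbonyl carbon. The partner in both members is one alkyne: C5 carries a methoxy group, C4 carries a methyl group, and C5-C4 is the triple bond. Two bonds form, C8-C5 and C9-C4, and none is drawn as breaking. In the pyrone, C8-C3 drops to a single bond, C7-C9 drops to a single bond, and C3-C7 rises to a double bond. C5-C4 goes from triple to double. The varied group sits on C3, which gets no new bond to the alkyne; C3 is next to C8, an atom that gains one. Each product is a bicyclic lactone with C8 and C9 as its bridgeheads. Three two-atom bridges link them: the carbonyl carbon with the ring oxygen, C3 with C7, and C5 with C4.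

No structure is optimised anew for either level: the geometries are those of B3LYP-D3(BJ)/def2-SVP; the zero of both barriers is the separated molecules; which barrier is the lower is said only for gaps over 1.0 kcal/mol; the kind of energy and the medium stay the same throughout: electronic energy, in the gas phase.

The barriers at B3LYP/def2-SVP are 27.6 kcal/mol for the trifluoromethyl member and 29.8 kcal/mol for the methyl member: the trifluoromethyl member has the lower barrier, by 2.2 kcal/mol.

For the trifluoromethyl member the barrier at B3LYP-D3(BJ)/def2-SVP is 17.9 kcal/mol, for the methyl member it is 19.9 kcal/mol: the two lie 2.0 kcal/mol apart, and the trifluoromethyl member has the lower barrier.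

Between B3LYP/def2-SVP and B3LYP-D3(BJ)/def2-SVP the two barriers move by -9.7 kcal/mol (the trifluoromethyl member) and -9.9 kcal/mol (the methyl member); the gap, the methyl member's barrier less the trifluoromethyl member's, goes from +2.2 kcal/mol to +2.0 kcal/mol: a move of 0.2 kcal/mol.

For the 533 pairs counted in this class, which 315 reactions make up, the sizes of the moves have these medians: 9.3 kcal/mol for a barrier, 0.9 kcal/mol for a gap; for eight of ten gaps the move is 2.0 kcal/mol or less; where the gap is called at B3LYP/def2-SVP, in 329 pairs, the order holds at B3LYP-D3(BJ)/def2-SVP in 238, turns in 6 and is too close to call in 85; this pair is among those counted.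

Turning to a further pair of the class, carry the gap over from B3LYP/def2-SVP to B3LYP-D3(BJ)/def2-SVP unchanged and allow 2.0 kcal/mol, which covers eight cases of ten; a single barrier is another matter: its median move, 9.3 kcal/mol, is at least twice the gap's, 0.9 kcal/mol; none of these numbers says how accurate either level is.

For this pair the gap's move is 0.2 kcal/mol: within the 2.0 kcal/mol that covers eight cases of ten; the trifluoromethyl member has the lower barrier at B3LYP/def2-SVP and at B3LYP-D3(BJ)/def2-SVP alike: the order holds.

How often such an estimate holds was counted on some computed cases of the class; for further cases it may hold less often.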